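In `[CH3:8][OH:3].C1COC([CH:1]=[O:4])O1>>[CH2:8]=[O:3].C1COC([CH2:1][OH:4])O1`, C8 is the carbon of methanol: it bears three hydrogens, among them H8, and the hydroxyl oxygen O3, which in turn bears H3. C1 is the aldehyde carbon of the other molecule, joined to O4 by a double bond, to one hydrogen and to a ring carbon of a dioxolane. The step drawn here, read from left to right, is an uncatalysed transfer of two hydrogens from an alcohol to a carbonyl group. Methanol carries no other group: hydrogens alone stand on C8 beside O3. The aldehyde carries its ring next to C1: the neighbouring carbon is an acetal carbon, joined to two ring oxygens and bearing one hydrogen of its own. The ring has five members, two oxygens and three carbons, and its two remaining carbons form an ethylene bridge between the oxygens. No bond of the ring changes in this step. Both molecules are neutral as drawn, and so are both products. H8 changes from carbon to carbon: the H8-C8 bond breaks and the H8-C1 bond forms. H3 changes from oxygen to oxygen: the O3-H3 bond breaks and the H3-O4 bond forms. Two bonds form and two break, all four of them bonds to hydrogen. The carbon-oxygen bonds at the two reacting centres change their order: C8-O3 rises to a double bond, and C1-O4 drops to a single bond. As drawn, no bond joins the two molecules on either side of the arrow: C1 and C8 stay unbonded, and so do O3 and O4. New on the right are the carbonyl group of formaldehyde, where C8 bears two hydrogens and a double bond to O3, and a primary alcohol on the ring, where C1 bears two hydrogens and the hydroxyl oxygen O4 with the former H3. Counted from the separated molecules; in this class two molecules meet at the saddle point; all at B3LYP-D3(BJ)/def2-SVP, geometries and harmonic frequencies too, as ideal gases at 298.15 K and 1 atm each. Added here are the changes in zero-point energy and thermal enthalpy and the entropy term, which is minus the temperature times the change in entropy. A correction of +9.5 kcal/mol leads from 19.2 kcal/mol in electronic energy to 28.7 kcal/mol in free energy. By itself the entropy term is +12.9 kcal/mol: two molecules that moved freely are one unit at the saddle point, and that motion is now vibration. In the 91 reactions counted for this class the median correction is +9.7 kcal/mol, four in five from +8.9 kcal/mol to +10.4 kcal/mol; here it lies inside that range. What to try on a further reaction of the class: add 9.7 kcal/mol, allow a margin of 0.8 kcal/mol; at least four cases in five stayed inside that. Here: 28.9 kcal/mol by the sum, 28.7 kcal/mol by the calculation: 0.2 kcal/mol apart, inside the margin.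

How often such an estimate holds was counted on some computed cases of the class; for further cases it may hold less often.

On the same geometries the more reliable ωB97M-V/def2-TZVP gives this step an electronic barrier of 28.2 kcal/mol.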